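Which groups sit on or next to the reacting atoms? The step is drawn as `CCOC(=O)/[CH:5]=[CH:9]/[CH2:2][N+:6](C)(C)[O-:7]>>CCOC(=O)[C@H:5]([CH:9]=[CH2:2])[O:7][N:6](C)C`.

As drawn, from left to right, this step is a [2,3]-Meisenheimer rearrangement of an allylic amine oxide.

What stands on the left? The molecule is an ethyl ester with a chain of four carbons, counting the carbonyl carbon. The ester group sits on C5, which is one end of the double bond C5-C9. At the other end, C9 is joined to C2, a methylene carbon that links the chain to N6. Two methyl groups sit on N6. This nitrogen carries a positive formal charge, and O7, bonded to it, carries a negative one.

What stands on the right? The product is again an ethyl ester, and its C5 now bears O7 as well as the ester group. The oxygen O7 leads on to N6, which is an uncharged dimethylamino nitrogen. C5 also carries a vinyl group, with C2 as its terminal methylene carbon. C5 is a stereocentre in the product, drawn with one configuration, and neither formal charge remains.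

Which bonds differ between the two sides? C5-O7 forms, a new bond between the carbon that bears the ester group and the oxygen of the amine oxide. C2-N6 breaks, which parts the methylene carbon from the nitrogen. C5-C9 drops to a single bond. C9-C2 rises to a double bond.

In this class one molecule becomes another; a reaction energy here is the product side's energy less the reactant side's, taken between the reactant and the product, each at its lowest located minimum; geometries, harmonic frequencies and energies are all computed at B3LYP-D3(BJ)/def2-SVP in the gas phase.

In electronic energy the reaction energy is -13.9 kcal/mol, with zero-point energy -14.8 kcal/mol: this step's correction comes to -0.9 kcal/mol.

Zero-point energy is what vibrations hold even at absolute zero, and the correction is its change from the reactant side to the product side; no molecule is gained or lost here, so the correction reflects stiffer or softer vibrations, not more or fewer of them.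

Class aside, over 17,607 computed steps in which one molecule becomes another, none larger than 26 non-hydrogen atoms, the correction has a median of 0.0 kcal/mol, and four in five lie between -0.9 kcal/mol and +1.9 kcal/mol; for any such step of a class not counted here the rule by the count of molecules lets the electronic reaction energy stand as the estimate; margin 1.9 kcal/mol.

For the 91 steps counted in this class alone the correction has a median of -0.6 kcal/mol and spans -1.0 kcal/mol to -0.1 kcal/mol in four cases of five; the step told here stands inside that range.

For a further step of the class: take 0.6 kcal/mol off its electronic reaction energy to obtain the one with zero-point energy; margin 0.5 kcal/mol, and at least four in five of the counted corrections lie that near the median; a margin here is on the correction alone, not on the reaction energy's own accuracy; 0.5 kcal/mol on a median correction of 0.6 kcal/mol: more than half: what the class adds for a further step is the direction of the correction more than a number.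

Worked on this step, the rule by the count of molecules keeps -13.9 kcal/mol; the calculation has -14.8 kcal/mol; the two lie 0.9 kcal/mol apart, inside the count's margin of 1.9 kcal/mol.

The class's rule yields -13.9 kcal/mol less 0.6 kcal/mol, that is -14.5 kcal/mol, and leaves 0.3 kcal/mol to the computed -14.8 kcal/mol: inside the class's margin of 0.5 kcal/mol; the nearer estimate is the class's.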